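`COC(=O)[C:2]1=[C:6](c2cccc(F)c2)[C@H:5]2O[C@@H:9]1[CH:3]=[CH:4]2`

Reading the drawing first. C2 carries the methyl ester and C6 carries a phenyl ring with a fluorine in the meta position. C2 and C6 share a double bond. Next door are the two bridgeheads: C9 is bonded to C2, C5 is bonded to C6, and one oxygen spans C5 and C9. C3 and C4 carry the second double bond of the bicycle, with C3 on C9 and C4 on C5. So the skeleton is a six-membered carbon ring bridged by that one oxygen, and the ester and the aryl ring sit on the two carbons of one alkene.

The step as drawn: `COC(=O)[C:2]1=[C:6](c2cccc(F)c2)[C@H:5]2O[C@@H:9]1[CH:3]=[CH:4]2>>COC(=O)[C:2]#[C:6]c1cccc(F)c1.o1[cH:5][cH:4][cH:3][cH:9]1`

The step drawn here, read from left to right, is a retro-Diels-Alder loss of an alkyne from a 7-oxanorbornadiene to a furan.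

Bookkeeping from the drawing. Two bonds break, C5-C6 and C9-C2, and none forms. C2-C6 rises to a triple bond, which leaves the ester and the aryl ring on the two ends of an alkyne. C5-C4 and C3-C9 each rise to a double bond, and C4-C3 drops to a single bond. The oxygen on C5 and C9 ends up as the ring oxygen of furan.

What to make of this from the structures alone? From the structures one would expect one cyclic shift of electrons in a single stage. The forecaster reasoned that electron density left on the two-carbon fragment would sit best next to the ester carbonyl. It expected C9-C2 to loosen ahead of C5-C6 for that reason. The forecaster thought conjugation of the aryl ring with the alkyne would do less for C5-C6. The forecaster argued that the new furan would be paid for by two lost bonds and a new alkyne. It concluded that the step would be uphill in electronic energy. The transition state should then be late and resemble the products, with both bridge bonds stretched. For the barrier the forecaster guessed a value from related cleavages of furan adducts with activated alkynes.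

Now the path, from the bicycle towards the two fragments. Conventions, for later me: unless something else is named, an energy here is an electronic energy at B3LYP-D3(BJ)/def2-SVP in the gas phase, and a barrier is counted from the minimum at the reactant end of the path. Also, bond orders are Wiberg bond orders in the IAO basis and charges are IAO charges.

Two distances and their bond orders are what to watch here, the ones at the two bridge bonds. On the way up to the saddle point, at 25% of the stretch of the path in which the bonds change the electronic energy at B3LYP-D3(BJ)/def2-SVP in the gas phase is 27.9 kcal/mol above the minimum at the reactant end of the path, with C5-C6 at 2.08 Å (bond order 0.61), C9-C2 at 1.82 Å (0.72).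

Next question: where is the saddle point? The transition state lies at 45% of the stretch of the path in which the bonds change.

And how high does it stand? The climb comes out as a barrier in electronic energy above the minimum at the reactant end of the path at B3LYP-D3(BJ)/def2-SVP in the gas phase that comes to 35.7 kcal/mol. Beside it stands a barrier in electronic energy above the minimum at the reactant end of the path at ωB97M-V/def2-TZVP//B3LYP-D3(BJ)/def2-SVP in the gas phase that comes to 41.6 kcal/mol.

On the height of the saddle point: the blind forecast of 31.0 kcal/mol for the barrier in electronic energy above the minimum at the reactant end of the path at B3LYP-D3(BJ)/def2-SVP in the gas phase came out 4.7 kcal/mol too low. As for its place along the path, the blind forecast that the transition state would be late holds: judged by how far the bond changes have come, the transition state is late. The forecast that the path would run in one stage holds: the path has a single stage.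

Do the two bridge bonds change together or one after the other? Mark the midpoint of each. C5-C6 is half changed at 34% of the stretch of the path in which the bonds change, and C9-C2 is half changed at 40% of that stretch. Turning to the sequence, the blind forecast that C9-C2 would change before C5-C6 along the path has the numbers leaning against it: they put C5-C6 ahead, though not by enough on every measure for a firm call.

Past the saddle point, the same two bridge distances are the ones to read again, now on the far side. At 96% of the stretch of the path in which the bonds change the electronic energy at B3LYP-D3(BJ)/def2-SVP in the gas phase is 26.8 kcal/mol above the minimum at the reactant end of the path, with C5-C6 at 2.81 Å (bond order 0.05), C9-C2 at 2.67 Å (0.06).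

The point at 96% of that stretch is not the path's end: its energy stands 14.8 kcal/mol above the minimum at the product end of the path. The calculation gives a reaction energy in electronic energy between the minima at the two ends of the path at B3LYP-D3(BJ)/def2-SVP in the gas phase that comes to 12.0 kcal/mol.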